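The bonds to make and break come straight off the drawing, `FC(F)(F)c1cccc([N:1]=[N+:2]=[N-:3])c1.O=C1OC(=O)[CH:6]=[CH:8]1>>O=C1OC(=O)[C@@H:6]2[N:3]=[N:2][N:1](c3cccc(C(F)(F)F)c3)[C@H:8]12`: N1-C8 forms and N3-C6 forms, while no bond breaks outright. N1-N2 drops to a single bond, and C8-C6 drops to a single bond. N1 carries the benzene ring with its trifluoromethyl group, and the carbons C6 and C8 belong to the five-membered anhydride ring. At the transition state the reacting atoms N1, N2, N3, C6 and C8 form a ring of five atoms.

As drawn, from left to right, this step is a 1,3-dipolar cycloaddition of an azide to an alkene.

As somebody who has to plan around a result like this, I have two questions. How high is the climb to that saddle point? And when a colleague quotes me one barrier, which of several numbers am I hearing?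

Before any number, one convention: what follows is electronic energy at ωB97M-V/def2-TZVP on geometries from B3LYP-D3(BJ)/def2-SVP in the gas phase, with each barrier counted from the separated molecules, wherever nothing else is named. On that footing the calculation arrives at a 16.9 kcal/mol barrier at ωB97M-V/def2-TZVP//B3LYP-D3(BJ)/def2-SVP in the gas phase, in electronic energy, above the separated molecules.

Now I go through the kinds of energy, one at a time. With zero-point energy included, the climb stands at a 17.7 kcal/mol barrier at ωB97M-V/def2-TZVP//B3LYP-D3(BJ)/def2-SVP in the gas phase, in electronic energy with zero-point energy, above the separated molecules. The enthalpy of activation is the heat content of the saddle point minus that of the starting molecules, with their vibrational and thermal energy counted in. Here that kind of energy comes to a 17.3 kcal/mol barrier at ωB97M-V/def2-TZVP//B3LYP-D3(BJ)/def2-SVP in the gas phase, in enthalpy, above the separated molecules. At B3LYP-D3(BJ)/def2-SVP in the gas phase, enthalpy in place of electronic energy moves the barrier, counted from the separated molecules, by 0.4 kcal/mol: the two values count as about the same.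

The number people usually want for a reaction flask is the free energy, and here it is a 30.4 kcal/mol barrier at ωB97M-V/def2-TZVP//B3LYP-D3(BJ)/def2-SVP in the gas phase, in free energy (harmonic, 1 atm), above the separated molecules. At B3LYP-D3(BJ)/def2-SVP in the gas phase, free energy (harmonic, 1 atm) in place of electronic energy raises the barrier, counted from the separated molecules, by 13.5 kcal/mol. Treating the low modes differently gives a 31.5 kcal/mol barrier at ωB97M-V/def2-TZVP//B3LYP-D3(BJ)/def2-SVP in the gas phase, in free energy (low modes after Grimme, 1 atm), above the separated molecules. The standard state is the last switch. With harmonic modes, the calculation reports a 28.5 kcal/mol barrier at ωB97M-V/def2-TZVP//B3LYP-D3(BJ)/def2-SVP in the gas phase, in free energy (harmonic, 1 M), above the separated molecules. With the Grimme treatment, the figure is a 29.6 kcal/mol barrier at ωB97M-V/def2-TZVP//B3LYP-D3(BJ)/def2-SVP in the gas phase, in free energy (low modes after Grimme, 1 M), above the separated molecules.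

Next I keep the same structures and change only the method that puts a price on them. With the saddle point and the minima on both sides kept as optimised at B3LYP-D3(BJ)/def2-SVP, the barrier in electronic energy above the separated molecules in the gas phase comes to 10.9 kcal/mol at B3LYP-D3(BJ)/def2-SVP, 16.0 kcal/mol at M06-2X/6-311+G(d,p), 19.7 kcal/mol at M06-2X/def2-TZVP, 19.6 kcal/mol at ωB97X-D/def2-TZVP and 16.9 kcal/mol at ωB97M-V/def2-TZVP. Taking the switches one by one, in electronic energy in the gas phase, the change from B3LYP-D3(BJ)/def2-SVP to M06-2X/6-311+G(d,p)//B3LYP-D3(BJ)/def2-SVP raises the barrier, counted from the separated molecules, by 5.1 kcal/mol. The next switch goes like this: in electronic energy in the gas phase, the change from B3LYP-D3(BJ)/def2-SVP to M06-2X/def2-TZVP//B3LYP-D3(BJ)/def2-SVP raises the barrier, counted from the separated molecules, by 8.8 kcal/mol. The remaining one reads the same way: in electronic energy in the gas phase, the change from B3LYP-D3(BJ)/def2-SVP to ωB97X-D/def2-TZVP//B3LYP-D3(BJ)/def2-SVP raises the barrier, counted from the separated molecules, by 8.7 kcal/mol.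

What about a solvent around the molecules? What does acetonitrile do to the climb? At B3LYP-D3(BJ)/def2-SVP, in electronic energy, a conductor-like polarizable continuum model of acetonitrile in place of the gas phase moves the barrier, counted from the separated molecules, by 0.3 kcal/mol: the two values count as about the same. At B3LYP-D3(BJ)/def2-SVP, in electronic energy, the SMD (solvation model based on density) continuum model of acetonitrile in place of the gas phase moves the barrier, counted from the separated molecules, by 0.5 kcal/mol: the two values count as about the same. And toluene? At B3LYP-D3(BJ)/def2-SVP, in electronic energy, a conductor-like polarizable continuum model of toluene in place of the gas phase moves the barrier, counted from the separated molecules, by 0.2 kcal/mol: the two values count as about the same. At B3LYP-D3(BJ)/def2-SVP, in electronic energy, the SMD (solvation model based on density) continuum model of toluene in place of the gas phase moves the barrier, counted from the separated molecules, by 0.2 kcal/mol: the two values count as about the same.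

Where does the step lead? The step has a -14.9 kcal/mol reaction energy at B3LYP-D3(BJ)/def2-SVP in the gas phase, in electronic energy, between the minima at the two ends of the path. It also has a -18.8 kcal/mol reaction energy at ωB97M-V/def2-TZVP//B3LYP-D3(BJ)/def2-SVP in the gas phase, in electronic energy, between the minima at the two ends of the path.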